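What does this ring with the trifluoromethyl group do when it comes apart, and how high is the barrier?

Start from the drawing: `O=[C:6]1[CH2:4][C@@H:3](C(F)(F)F)[O:9]1>>O=[C:6]=[CH2:4].FC(F)(F)[CH:3]=[O:9]`. On the left is one ring of four atoms, running C6, C4, C3, O9 and back to C6. C3 carries the trifluoromethyl group and one hydrogen, and it is a stereocentre. C4 is a methylene group set between C3 and C6. C6 carries a carbonyl oxygen outside the ring and is bonded to O9, the ring oxygen, so C6 and O9 belong to an ester group closed back on itself. O9 is bonded to C3 as well, and this oxygen bridges the carbonyl carbon and the carbon with the trifluoromethyl group.

Now count what the right side needs. There are two molecules there and no ring, and each holds two of the ring atoms. C4 and C6 end up in `[CH2:4]=[C:6]=O`, with the carbonyl oxygen still on C6. C3 and O9 end up in `[O:9]=[CH:3]C(F)(F)F`, with the trifluoromethyl group and the hydrogen still on C3. So the two ring bonds that run between these pairs have to go: C4-C3 breaks and O9-C6 breaks. These two bonds share no atom. The other two ring bonds remain: C4-C6 rises to a double bond, and C3-O9 rises to a double bond. C3 is a stereocentre on the left and an aldehyde carbon on the right. No atom comes in from outside, and the step is one ring splitting into two fragments.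

How high is the pass between the two sides?

No structure was relaxed in a solvent: each number there rests on single points at the gas-phase geometries and is set against the gas phase; energies are electronic, at B3LYP-D3(BJ)/def2-SVP, the barrier counted from the minimum at the reactant end of the path; 0.5 kcal/mol or less counts as about the same.

For this splitting the calculation finds a barrier of 56.9 kcal/mol in the gas phase.

The conductor-like model raises the barrier by 1.0 kcal/mol in acetonitrile and raises it by 0.6 kcal/mol in toluene.

SMD raises the barrier by 1.7 kcal/mol in acetonitrile and raises it by 1.0 kcal/mol in toluene.

The two continuum models part most for acetonitrile: SMD gives a barrier 0.7 kcal/mol higher than the conductor-like model.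

By charge is meant the IAO charge.

The labelled atoms are C3, C4, C6 and O9, the atoms of the drawn ring, and at them C4-C3 and O9-C6 break, and C4-C6 and C3-O9 rise to double bonds.

The labelled atoms bear 0.36 e more charge, whatever its sign, at the transition state than at the reactant end of the path.

In every 100 steps computed alike whose labelled atoms bear over 0.10 e more charge, signs aside, at the transition state, acetonitrile in the conductor-like model lowers the barrier in 64, raises it in 15 and leaves it about the same in 21: this step belongs to the 15 with the higher barrier; in SMD acetonitrile raises this step's barrier.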